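`C/[N:4]=[N+:6](\C)[N-:9]C(=O)C(F)(F)F.Br[C:7]#[CH:1]`

In both reactions the partner is bromoacetylene, `Br[C:7]#[CH:1]`, and in both the other molecule carries the same chain of three nitrogens, N4, N6 and N9, with a methyl group on N4 and another on N6. The reaction as drawn for the trifluoroacetyl member is `C/[N:4]=[N+:6](\C)[N-:9]C(=O)C(F)(F)F.Br[C:7]#[CH:1]>>C[N:4]1[N:6](C)[N:9](C(=O)C(F)(F)F)[C:7](Br)=[CH:1]1`: N4-C1 forms, N9-C7 forms, and a ring of five atoms closes, with the bromine on C7.

The one change is the group on N9. In the second reaction the trifluoroacetyl group gives way to a 3,5-difluorophenyl group, and the molecule is `C/[N:4]=[N+:6](\C)[N-:9]c1cc(F)cc(F)c1`. The group sits directly on an atom that gains a bond. What does this exchange do to the barrier, and what does it do to each new bond at the transition state?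

Take the barrier. For the energies, what follows is electronic energy at ωB97M-V/def2-TZVP on geometries from B3LYP-D3(BJ)/def2-SVP in the gas phase wherever nothing else is named, with each barrier counted from the separated molecules. In the calculation, from the trifluoroacetyl member to the 3,5-difluorophenyl member the barrier in electronic energy above the separated molecules at ωB97M-V/def2-TZVP//B3LYP-D3(BJ)/def2-SVP in the gas phase goes up by 1.5 kcal/mol, from 13.6 kcal/mol to 15.1 kcal/mol.

Now the transition states, each with its reacting atoms in a ring of five. How does N9-C7, the bond at the atom that bears the group, compare between the two members? N9-C7 at the transition state of the 3,5-difluorophenyl member, 2.34 Å, is longer than that bond at the transition state of the trifluoroacetyl member, 2.28 Å.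

Then N4-C1, at the other end of the chain: what length does it have in each member? N4-C1 at the transition state of the trifluoroacetyl member, 2.10 Å, is longer than that bond at the transition state of the 3,5-difluorophenyl member, 2.03 Å.

Within each member the two distances also differ: N9-C7 at the transition state of the trifluoroacetyl member, 2.28 Å, is longer than N4-C1, 2.10 Å, and N4-C1 at the transition state of the 3,5-difluorophenyl member, 2.03 Å, is shorter than N9-C7, 2.34 Å.

A second measure comes from the bonding itself: bond orders are Wiberg bond orders in the IAO basis, at B3LYP-D3(BJ)/def2-SVP. How far have the two forming bonds come? The mean share of their change in bond order that the two forming bonds have made at the transition state of the trifluoroacetyl member, 28%, and that at the transition state of the 3,5-difluorophenyl member, 29%, are about the same. Along the path, the transition state is early in both members.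

How evenly do the two bonds change? The synchronicity at the transition state of the trifluoroacetyl member, 0.89, is larger than that at the transition state of the 3,5-difluorophenyl member, 0.82.

Where does each step end? At the ring, `CN1C=C(Br)N(C(=O)C(F)(F)F)N1C` for the trifluoroacetyl member and `CN1C=C(Br)N(c2cc(F)cc(F)c2)N1C` for the 3,5-difluorophenyl member. Between the two sides of the step, the reaction energy in electronic energy between the separate, relaxed molecules of the two sides at ωB97M-V/def2-TZVP//B3LYP-D3(BJ)/def2-SVP in the gas phase for the trifluoroacetyl member, -62.8 kcal/mol, is lower than that for the 3,5-difluorophenyl member, -60.2 kcal/mol.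

Does the N4-C1 distance at the transition state go along with the barrier in this pair?

In this pair the lower barrier in electronic energy above the separated molecules at ωB97M-V/def2-TZVP//B3LYP-D3(BJ)/def2-SVP in the gas phase goes with the longer N4-C1 distance at the transition state.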